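`N#C[C:10]1=[CH:4][C@:9]2(c3ccccc3)[CH2:2][CH2:3][C@H:7]1[CH:6]=[CH:8]2`

The drawing puts a phenyl group on the bridgehead C9 and a cyano group on C10, the alkene carbon bonded to the other bridgehead, C7, which bears one hydrogen: `N#C[C:10]1=[CH:4][C@:9]2(c3ccccc3)[CH2:2][CH2:3][C@H:7]1[CH:6]=[CH:8]2>>N#C[c:10]1[cH:7][cH:6][cH:8][c:9](-c2ccccc2)[cH:4]1.[CH2:3]=[CH2:2]`. As drawn, from left to right, this step is a retro-Diels-Alder loss of an alkene from a bicyclooctadiene to an arene. The reactant is a bicyclic nitrile in which three two-carbon bridges join C9 to C7. One bridge runs through C4 and C10 and is drawn double, with C4 bonded to C9 and carrying one hydrogen. Another, through C8 and C6, is also drawn double and has a hydrogen on each carbon, with C8 bonded to C9 and C6 bonded to C7. The saturated bridge consists of two methylene groups, C2 on C9 and C3 on C7. Two bonds break: C9-C2 and C7-C3. These are the bonds that tie the methylene bridge to the bridgeheads. The two methylene carbons leave as ethene, and C3-C2 rises to a double bond. The remaining six carbons, C9, C4, C10, C7, C6 and C8, make up the ring of the product, a benzene ring with the cyano group on C10 and the phenyl group on C9, and with C4 lying between these two substituted carbons. C9-C8, C9-C4, C6-C7 and C7-C10, drawn single in the reactant, gain double-bond character. C8-C6 and C10-C4, drawn double there, become ring bonds of the arene. The barriers told here are electronic energies, all at B3LYP-D3(BJ)/def2-SVP; as its zero a barrier has the reactant at its lowest located minimum; the geometries are those optimised in the gas phase, and a solvent model enters by single-point energies on them. For this step a barrier of 26.5 kcal/mol in the gas phase stands beside one of 26.1 kcal/mol in a conductor-like polarizable continuum model of toluene, and the shift is -0.4 kcal/mol. Looking at all 158 counted steps of this class, the median shift of the barrier is -0.4 kcal/mol; eight of ten lie between -0.6 kcal/mol and -0.1 kcal/mol; this step belongs to those counted and lies within that span. Turning to a further step of this class, its barrier in the gas phase less 0.4 kcal/mol stands for the one in the conductor-like model of toluene, the margin being 0.3 kcal/mol, the span's greatest distance from the median; the margin tells how well the one medium's barrier can stand in for the other's, nothing on the continuum model's accuracy; at 0.3 kcal/mol the margin is over half of the median's 0.4 kcal/mol: the rule says which way the barrier shifts rather than how far. For the step at hand, 26.5 kcal/mol less 0.4 kcal/mol gives 26.1 kcal/mol, the very value computed in the conductor-like model of toluene, to the tenth; the barrier in the gas phase, left as it is, lies 0.4 kcal/mol from the value computed in the conductor-like model of toluene. B3LYP-D3(BJ)/def2-SVP puts this step's gas-phase barrier too low: on the same geometries ωB97M-V/def2-TZVP gives 33.9 kcal/mol.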